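Look at what sits on the reacting atoms in this drawing: `Clc1ccccc1[C:4]#[N+:7][S-:8].FC(F)(F)[C:6]#[CH:3]>>FC(F)(F)[c:6]1[c:4](-c2ccccc2Cl)[n:7][s:8][cH:3]1`. The step drawn here, read from left to right, is a 1,3-dipolar cycloaddition of a nitrile sulfide to an alkyne.

What do you find on the left? The first molecule, `[S-:8][N+:7]#[C:4]c1ccccc1Cl`, has a chain of three atoms, C4, N7 and S8, with a triple bond between C4 and N7 and a single bond between N7 and S8. C4 carries a chlorophenyl group, and the chlorine stands ortho to the ring carbon bound to C4. N7 bears the formal plus charge, and S8 bears the formal minus charge. And the second molecule? `[CH:3]#[C:6]C(F)(F)F` is an alkyne whose triple bond is C6-C3. C6 bears a trifluoromethyl group, and C3 bears one hydrogen.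

Now you turn to the right side. The product, `FC(F)(F)[c:6]1[cH:3][s:8][n:7][c:4]1-c1ccccc1Cl`, has no formal charges and holds a new five-membered ring. Walk round it: S8, C3, C6, C4, N7, and back to S8.

Which bonds are new? Two bonds form, C4-C6 and S8-C3. C4-C6 joins the carbon bearing the chlorophenyl group to the carbon bearing the trifluoromethyl group, and S8-C3 joins the sulfur to the carbon bearing the hydrogen. What is gone? No bond breaks outright. The two triple bonds of the left side are gone as triple bonds, and each stands on the right as a bond of the new ring.

The energies are electronic, in the gas phase; both levels are run on one set of geometries, from B3LYP-D3(BJ)/def2-SVP; reaction energies are differences between the separate, relaxed molecules of the two sides. This step's reaction energy reads -74.4 kcal/mol at B3LYP/def2-SVP and -83.3 kcal/mol at B3LYP-D3(BJ)/def2-SVP; that is a shift of -8.9 kcal/mol. For this class (396 counted steps), shifts run from -10.6 kcal/mol to -7.0 kcal/mol in eight cases of ten, with a median of -8.8 kcal/mol; this step, one of those counted, lies inside that span. For a further step in this class, its reaction energy at B3LYP/def2-SVP less 8.8 kcal/mol stands for the one at B3LYP-D3(BJ)/def2-SVP, give or take 1.8 kcal/mol, that span's farthest reach from its median; that margin is on the change of level alone. For this step the rule yields -74.4 kcal/mol less 8.8 kcal/mol, that is -83.2 kcal/mol; the value computed at B3LYP-D3(BJ)/def2-SVP is -83.3 kcal/mol; the two values lie 0.1 kcal/mol apart, inside the margin. B3LYP-D3(BJ)/def2-SVP puts this step's reaction energy too high: on the same geometries ωB97M-V/def2-TZVP gives -91.4 kcal/mol.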